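`C[Si:2](C)(C)[N:8]1C[C@H](C=O)[C:6]1=[O:3]`

Two bonds are at stake here, Si2-O3 and Si2-N8, in the reaction as drawn: `C[Si:2](C)(C)[N:8]1C[C@H](C=O)[C:6]1=[O:3]>>C[Si:2](C)(C)[O:3][C:6]1=[N:8]C[C@@H]1C=O`. As drawn, from left to right, this step is a 1,3-shift of a silyl group from nitrogen to oxygen.

The reactant is a four-membered cyclic amide, neutral as drawn. Within its ring, N8 is bound to C6 and to a methylene carbon, and that methylene carbon is bound to a methine carbon that bears an aldehyde group and is itself bound to C6. Outside the ring, N8 carries Si2, the silicon of a trimethylsilyl group, and C6 carries O3 through a double bond, with O3 bound to no other atom. The product is a four-membered cyclic imidate, also neutral as drawn. On this side, Si2-O3 is the new bond, and Si2-N8 is lost. C6-O3 drops to a single bond, and O3 now stands between C6 and Si2. N8-C6 rises to a double bond, and N8 now has two neighbours, C6 and the methylene carbon. C6 has three neighbours in the product: N8, O3 and the methine carbon. Si2 holds three methyl groups and O3.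

Only the level of the energy changes: the geometries are those of B3LYP-D3(BJ)/def2-SVP; all energies are electronic energies in the gas phase; reaction energies are differences between the reactant and the product, each at its lowest located minimum. For this step the calculation gives a reaction energy of 13.8 kcal/mol at B3LYP-D3(BJ)/def2-SVP and of 9.4 kcal/mol at ωB97M-V/def2-TZVP: a shift of -4.4 kcal/mol. Among the 198 steps counted for this class, the median shift is -1.7 kcal/mol and eight of ten fall between -2.9 kcal/mol and -1.3 kcal/mol; this step, one of those counted, lies under that span. Given a further step of the class, the reaction energy at ωB97M-V/def2-TZVP is estimated as the one at B3LYP-D3(BJ)/def2-SVP less 1.7 kcal/mol, with a margin of 1.2 kcal/mol, that span's farthest reach from its median; what the margin covers is the shift's spread among the counted steps, not the error of either level. On this step: 13.8 kcal/mol less 1.7 kcal/mol gives 12.1 kcal/mol; the calculation at ωB97M-V/def2-TZVP has 9.4 kcal/mol, a gap of 2.7 kcal/mol, outside the margin.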